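Two aldehyde groups sit on one central carbon that also bears a hydroxyl group and a hydrogen: `O=[CH:9][CH:5](O)[CH:7]=O>>O=[CH2:7].O=[C:9]=[CH:5]O`. What changes in this step is this: a carbon-hydrogen bond forms, a carbon-carbon bond breaks, a carbon-hydrogen bond breaks and a carbon-carbon single bond becomes a double bond; the class of this step holds steps that start from one molecule, taken from two public data sets and computed anew, that share one pattern of such changes with it. The class takes in which changing bonds share an atom and leaves out all else in a structure; in size the members go up to 10 non-hydrogen atoms.

The reactant `O=[CH:9][CH:5](O)[CH:7]=O` is an open chain of three carbons, with C5 in the middle and the aldehyde carbons C7 and C9 at the two ends. Each aldehyde carbon carries a doubly bonded oxygen and one hydrogen, and the hydrogen on C9 is H9. No atom in the drawn species carries a formal charge. C7 and C9 share C5 as their one carbon neighbour, so H9 passes between two carbons that are not bonded to each other. The C9-H9 bond breaks and the C7-H9 bond forms. In the same step the C5-C7 bond breaks, and C5-C9 rises to a double bond. At the saddle point the reacting atoms C5, C7, H9 and C9 form a ring of four atoms. One product is formaldehyde, `[CH2:7]=O`, in which C7 now bears two hydrogens. The other is hydroxyketene, `O=[C:9]=[CH:5]O`, in which C9 now bears no hydrogen and has double bonds to both its oxygen and C5.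

On geometries from B3LYP-D3(BJ)/def2-SVP throughout: electronic energies in the gas phase, with barriers from the minimum at the reactant end of the path. The barrier of this step: 66.6 kcal/mol at B3LYP-D3(BJ)/def2-SVP; 71.4 kcal/mol at ωB97M-V/def2-TZVP; the move, +4.8 kcal/mol. The 309 steps of its class computed alike show +2.7 kcal/mol in the median for that change, eight of ten between +0.1 kcal/mol and +5.4 kcal/mol: this step lies inside that span. For a next step of this class computed alike, add the class's median to its barrier at B3LYP-D3(BJ)/def2-SVP and allow 2.7 kcal/mol either way for the barrier at ωB97M-V/def2-TZVP: the sum lay that near in eight of ten or more of the steps counted. This step's own barriers, 66.6 kcal/mol at B3LYP-D3(BJ)/def2-SVP and 71.4 kcal/mol at ωB97M-V/def2-TZVP, differ by 4.8 kcal/mol; the class's median added gives a sum of 69.3 kcal/mol, 2.1 kcal/mol away: within the allowance. The 309 steps counted include this step.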